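How high is the barrier when this bicyclic compound gives off carbon dioxide, and what margin do I keep on the next such step?

Start with the groups on the reacting atoms, and read them off the reaction as drawn: `COC(=O)[C@@:7]12C[C@@H](c3ccsc3)[C@@H:4]([CH:1]=[CH:5]1)[O:8][C:3]2=O>>COC(=O)[C:7]1=[CH:5][CH:1]=[CH:4][C@H](c2ccsc2)C1.O=[C:3]=[O:8]`.

As drawn, from left to right, this step is a retro-Diels-Alder loss of carbon dioxide from the bicyclic adduct of a 2-pyrone and an alkene.

C7 is a quaternary carbon: it carries the methyl ester group, and its other three bonds go to C3, to C5 and to a ring methylene. C4 carries one hydrogen and is bonded to O8, to C1 and to the carbon that bears the thiophene ring; that carbon is joined to the methylene. C3 is a carbonyl carbon, and it links C7 to O8. C1 and C5 each carry one hydrogen and are joined by a double bond. C7 and C4 are the two bridgeheads of the reactant, and three bridges of two atoms run between them: C5 and C1, C3 and O8, and the methylene with its neighbour that bears the thiophene ring.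

Two bonds break in this step, C7-C3 and C4-O8. C3 departs with its carbonyl oxygen and O8 as carbon dioxide, in which O8-C3 rises to a double bond. The other product has a single six-membered carbon ring, in which C7-C5 and C1-C4 each rise to a double bond and C5-C1 drops to a single bond. C7 now has three neighbours, the ester carbon, C5 and the methylene, and C4 has C1, one hydrogen and the carbon that bears the thiophene ring.

Measured from the reactant at its lowest located minimum, the two barriers share one level, B3LYP-D3(BJ)/def2-SVP, which also gave geometries and harmonic frequencies; the gas counts as ideal, 1 atm, 298.15 K; in this class one molecule passes through the saddle point. To reach a free energy of activation the electronic barrier is corrected for zero-point energy, for thermal enthalpy and, through minus the temperature times its change, for entropy. For this step the calculation gives 29.0 kcal/mol in electronic energy and 25.8 kcal/mol in free energy: its correction is -3.2 kcal/mol. Taken alone the entropy term amounts to -1.1 kcal/mol; with one molecule, translation is kept and rotation nearly so, and what changes is vibration. The class is counted over 244 steps: their median correction is -3.0 kcal/mol, and four in five of them fall between -3.5 kcal/mol and -2.6 kcal/mol; the step told here lies inside that range. Taking 3.0 kcal/mol off the electronic barrier of each of these steps gave the one in free energy to within 0.5 kcal/mol in at least four cases in five: the margin to keep. Here: 26.0 kcal/mol with the median correction, 25.8 kcal/mol by the calculation: 0.2 kcal/mol apart, inside the margin.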